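Start with the bonds in `CC[C@@:6]1(C2OCCO2)[CH2:1][C:2](=O)[O:5]1>>CC[C:6](C1OCCO1)=[CH2:1].O=[C:2]=[O:5]`: C1-C2 and C6-O5 break, C1-C6 rises to a double bond, and O5-C2 rises to a double bond. Now look at the left side with me. The drawn lactone is a four-membered ring, and its ring carbon that bears the ethyl group also carries a five-membered ring with two oxygens. What leaves? Carbon dioxide takes C2 and O5 away with the carbonyl oxygen, while C1 and C6 remain in the alkene on the right. The step drawn here, read from left to right, is a loss of carbon dioxide from a beta-lactone ([2+2] cycloreversion to an alkene).

What do you want to know about this step? How high is the saddle point between the two sides? And which kind of energy does a speaker mean on saying "the barrier"? You will see that one saddle point can carry several correct numbers, so let us go through them one at a time.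

What follows is electronic energy at ωB97M-V/def2-TZVP on geometries from B3LYP-D3(BJ)/def2-SVP in the gas phase wherever nothing else is named, with each barrier counted from the reactant at its lowest located minimum. For this step the calculation gives a 40.0 kcal/mol barrier in electronic energy above the reactant at its lowest located minimum at ωB97M-V/def2-TZVP//B3LYP-D3(BJ)/def2-SVP in the gas phase.

What comes next? Zero-point energy is the vibrational energy that a molecule keeps even in its ground state. With that term included, you are looking at a 37.7 kcal/mol barrier in electronic energy with zero-point energy above the reactant at its lowest located minimum at ωB97M-V/def2-TZVP//B3LYP-D3(BJ)/def2-SVP in the gas phase.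

And enthalpy, the next kind along? Here you have a 38.1 kcal/mol barrier in enthalpy above the reactant at its lowest located minimum at ωB97M-V/def2-TZVP//B3LYP-D3(BJ)/def2-SVP in the gas phase.

Go on to free energy, and you meet a 37.0 kcal/mol barrier in free energy (harmonic, 1 atm) above the reactant at its lowest located minimum at ωB97M-V/def2-TZVP//B3LYP-D3(BJ)/def2-SVP in the gas phase. What about the low modes? Treat them separately, and the calculation has a 37.1 kcal/mol barrier in free energy (low modes after Grimme, 1 atm) above the reactant at its lowest located minimum at ωB97M-V/def2-TZVP//B3LYP-D3(BJ)/def2-SVP in the gas phase.

Now the standard state. With that switched, the harmonic treatment gives a 37.0 kcal/mol barrier in free energy (harmonic, 1 M) above the reactant at its lowest located minimum at ωB97M-V/def2-TZVP//B3LYP-D3(BJ)/def2-SVP in the gas phase. The treatment of the low modes then gives a 37.1 kcal/mol barrier in free energy (low modes after Grimme, 1 M) above the reactant at its lowest located minimum at ωB97M-V/def2-TZVP//B3LYP-D3(BJ)/def2-SVP in the gas phase.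

Where does the step lead? The calculation has a reaction energy in electronic energy between the minima at the two ends of the path at ωB97M-V/def2-TZVP//B3LYP-D3(BJ)/def2-SVP in the gas phase that comes to -6.9 kcal/mol. Beside it stands a reaction energy in electronic energy between the minima at the two ends of the path at B3LYP-D3(BJ)/def2-SVP in the gas phase that comes to -9.2 kcal/mol.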